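Start with the ring of reacting atoms, five of them at the saddle point of this step: `FC(F)(F)c1cccc([N:7]=[N+:9]=[N-:5])c1.C[C:2]#[CH:3]>>C[c:2]1[n:7](-c2cccc(C(F)(F)F)c2)[n:9][n:5][cH:3]1`. Walk round them with me. N7 carries the aryl ring with its trifluoromethyl group, N9 stands in the middle of the azide chain, and N5 is the terminal nitrogen. In the other molecule, C2 carries the methyl group and C3 carries the hydrogen. What has to happen? N7-C2 forms, N5-C3 forms, and you arrive at `C[c:2]1[cH:3][n:5][n:9][n:7]1-c1cccc(C(F)(F)F)c1`, where N7, with its aryl ring, is bonded to C2, with its methyl group. The step drawn here, read from left to right, is a 1,3-dipolar cycloaddition of an azide to an alkyne.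

Where was this saddle point located? The saddle point and the minima on both sides were optimised at B3LYP-D3(BJ)/def2-SVP, and every other level you meet today is a single point on those structures. Two questions stand open. How high is the barrier at each level, and how far does each number lie from the one at the geometry's own level?

As a convention for what comes, unless the sentence names something else, read every energy as electronic energy at B3LYP-D3(BJ)/def2-SVP in the gas phase and every barrier as measured from the separated molecules. The calculation starts us off with a barrier of 13.8 kcal/mol at B3LYP-D3(BJ)/def2-SVP in the gas phase, in electronic energy, above the separated molecules. Now take the single points in turn. The first brings a barrier of 16.5 kcal/mol at PBE0-D3(BJ)/def2-TZVP//B3LYP-D3(BJ)/def2-SVP in the gas phase, in electronic energy, above the separated molecules. Next stands a barrier of 19.9 kcal/mol at ωB97M-V/def2-TZVP//B3LYP-D3(BJ)/def2-SVP in the gas phase, in electronic energy, above the separated molecules. The third single point gives a barrier of 19.1 kcal/mol at ωB97X-D/6-311+G(d,p)//B3LYP-D3(BJ)/def2-SVP in the gas phase, in electronic energy, above the separated molecules.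

And the reaction energies? Keep the same order. The starting point here is a -69.5 kcal/mol reaction energy at B3LYP-D3(BJ)/def2-SVP in the gas phase, in electronic energy, between the separate, relaxed molecules of the two sides. Then comes a -72.9 kcal/mol reaction energy at PBE0-D3(BJ)/def2-TZVP//B3LYP-D3(BJ)/def2-SVP in the gas phase, in electronic energy, between the separate, relaxed molecules of the two sides. Next stands a -70.3 kcal/mol reaction energy at ωB97M-V/def2-TZVP//B3LYP-D3(BJ)/def2-SVP in the gas phase, in electronic energy, between the separate, relaxed molecules of the two sides. The third single point delivers a -71.5 kcal/mol reaction energy at ωB97X-D/6-311+G(d,p)//B3LYP-D3(BJ)/def2-SVP in the gas phase, in electronic energy, between the separate, relaxed molecules of the two sides.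

Back to the barrier, then. How far does each single point stand from the geometry's own level? Set against B3LYP-D3(BJ)/def2-SVP, PBE0-D3(BJ)/def2-TZVP//B3LYP-D3(BJ)/def2-SVP raises the barrier, counted from the separated molecules, by 2.7 kcal/mol; both barriers are in electronic energy in the gas phase. Next, set against B3LYP-D3(BJ)/def2-SVP, ωB97M-V/def2-TZVP//B3LYP-D3(BJ)/def2-SVP raises the barrier, counted from the separated molecules, by 6.1 kcal/mol; both barriers are in electronic energy in the gas phase. And for the third single point, set against B3LYP-D3(BJ)/def2-SVP, ωB97X-D/6-311+G(d,p)//B3LYP-D3(BJ)/def2-SVP raises the barrier, counted from the separated molecules, by 5.3 kcal/mol; both barriers are in electronic energy in the gas phase.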